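On the substrate `C(C)(Nc1nc(N2CCN(CC2)C)n[c:7]([Cl:8])c1)C`, C7 carries the chlorine Cl8. One ring neighbour of C7 is a ring nitrogen, and the other is a ring carbon bearing hydrogen. The next ring atom beyond that carbon carries the isopropylamino group. The methylpiperazine ring sits on the carbon between the two ring nitrogens. The dimethylamine `C[NH:4]C` brings N4, which carries two methyl groups and one hydrogen.

The step as drawn is `N1(c2n[c:7](cc(NC(C)C)n2)[Cl:8])CCN(CC1)C.C[NH:4]C>>CC(C)Nc1c[c:7](nc(N2CCN(CC2)C)n1)[NH+:4](C)C.[Cl-:8]`. The drawing shows an attack by a neutral amine at a heteroaryl carbon that carries chlorine. One bond forms, C7-N4, and one breaks, C7-Cl8. In the product, N4 keeps its hydrogen and both methyl groups and bears a positive charge, and the chlorine appears as chloride.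

How high is the saddle point between these two sides? Does its height stay one number when the kind of energy changes, or when the zero of the count moves?

For the numbers, values are gas-phase electronic energy, counted from the isolated molecules, unless said otherwise. The origin of both energies and geometries is OrbMol v2, a neural network potential. On that footing the saddle point stands at a barrier of 18.0 kcal/mol above the isolated molecules, in electronic energy. A single initial conformer lies behind the barrier.

Free energy is the next kind to place. The treatment of low modes after Grimme gives each vibration an entropy between that of a harmonic oscillator and that of a free rotor, closer to the rotor the softer the vibration, while zero-point energy and enthalpy stay harmonic. With that treatment the same saddle point carries a barrier of 32.3 kcal/mol above the isolated molecules, in free energy (Grimme's treatment of low modes, at 298 K and 1 atm). On the scale of free energy, the barrier from the isolated molecules is 14.3 kcal/mol higher than in electronic energy.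

Now the zero of the count. The substrate and the dimethylamine can be taken as two separate molecules, or as one pair lying against each other. For the pair, the calculation shows a barrier of 22.6 kcal/mol above the partners' complex, in electronic energy. From the two partners' complex the electronic barrier is 4.6 kcal/mol higher than from the separated molecules. The free-energy figure for the pair is a barrier of 25.3 kcal/mol above the partners' complex, in free energy.

Where does the step lead? It has a -17.8 kcal/mol reaction energy between the path's two minima, with the products still together as an ion pair (counted from the reactants' complex, not from the separate molecules), in electronic energy. The potential mimics ωB97M-V with def2-TZVPD. To agree with DFT on like steps, the energy of the saddle point was lowered by three tenths of a kcal/mol.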